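Notes on `C=C[N:6]=[N+:4]=[N-:1].c1cc(C[C:5]#[CH:8])co1>>C=C[n:6]1[n:4][n:1][cH:8][c:5]1Cc1ccoc1`: the bonds to make are N6-C5 and N1-C8, and nothing is drawn as breaking. That reaction is the vinyl member of a series of five. The alkyne `[CH:8]#[C:5]Cc1ccoc1` is the same throughout: C8 is its terminal carbon and carries the hydrogen, and C5 carries the methylene link to the furan ring. In each azide, N6 bears the group, N4 is the middle nitrogen and N1 is the terminal one. The product `C=C[n:6]1[n:4][n:1][cH:8][c:5]1Cc1ccoc1` has a five-membered ring of N6, N4, N1, C8 and C5, so the group on N6 ends up beside the carbon bearing the furan arm.

What varies is the group on N6, directly on a reacting atom: `C=C[N:6]=[N+:4]=[N-:1]` for vinyl, `CC[N:6]=[N+:4]=[N-:1]` for ethyl, `C=CC[N:6]=[N+:4]=[N-:1]` for allyl, `COC[N:6]=[N+:4]=[N-:1]` for methoxymethyl, `C[N:6]=[N+:4]=[N-:1]` for methyl. As drawn, they fall into two groups. In the vinyl member the atom on N6 is a carbon of a double bond; in the other four it is a saturated carbon. Behind that saturated carbon, the methyl member has hydrogens alone, the ethyl member one carbon, the allyl member a carbon-carbon double bond and the methoxymethyl member an oxygen.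

Open questions: how high is the climb for each group, and what else changes from member to member?

Convention first: unless something else is named, barriers are counted from the separated molecules and given in electronic energy, in the gas phase, at ωB97M-V/def2-TZVP//B3LYP-D3(BJ)/def2-SVP. Vinyl against ethyl to begin: the barrier in electronic energy above the separated molecules at ωB97M-V/def2-TZVP//B3LYP-D3(BJ)/def2-SVP in the gas phase for the vinyl member, 19.1 kcal/mol, and that for the ethyl member, 18.1 kcal/mol, are about the same. Next, allyl and methoxymethyl side by side: the barrier in electronic energy above the separated molecules at ωB97M-V/def2-TZVP//B3LYP-D3(BJ)/def2-SVP in the gas phase for the allyl member, 17.7 kcal/mol, and that for the methoxymethyl member, 17.9 kcal/mol, are about the same. The methyl member comes in with an 18.7 kcal/mol barrier in electronic energy above the separated molecules at ωB97M-V/def2-TZVP//B3LYP-D3(BJ)/def2-SVP in the gas phase for the methyl member. Across all five, the calculation has a range of 1.4 kcal/mol between the lowest and the highest value of the barrier in electronic energy above the separated molecules at ωB97M-V/def2-TZVP//B3LYP-D3(BJ)/def2-SVP in the gas phase in the series.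

Next, the reaction energy of each member. In rising order of the reaction energy in electronic energy between the separate, relaxed molecules of the two sides at ωB97M-V/def2-TZVP//B3LYP-D3(BJ)/def2-SVP in the gas phase: the allyl member, -77.3 kcal/mol, and the ethyl member, -77.0 kcal/mol, and the methoxymethyl member, -77.0 kcal/mol, and the methyl member, -76.5 kcal/mol, about the same; the vinyl member, -72.6 kcal/mol.

Now the saddle points, where by bond order is meant the Wiberg bond order in the IAO basis, by charge the IAO charge, at B3LYP-D3(BJ)/def2-SVP. Where on the path do they sit? The transition state is early in all five members.

How evenly do the two new bonds change? The calculation has a synchronicity of 0.90 at the transition state of the vinyl member, a synchronicity of 0.92 at the transition state of the methyl member and a synchronicity of 0.92 at the transition state of the methoxymethyl member. For the remaining two members it has a synchronicity of 0.93 at the transition state of the ethyl member and a synchronicity of 0.93 at the transition state of the allyl member.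

And the distance N6-C5? The optimised structures have N6-C5 measuring 2.25 Å at the transition state of the vinyl member, N6-C5 measuring 2.23 Å at the transition state of the methyl member and N6-C5 measuring 2.21 Å at the transition state of the methoxymethyl member. The other two structures have N6-C5 measuring 2.21 Å at the transition state of the ethyl member and N6-C5 measuring 2.21 Å at the transition state of the allyl member.

One more check, the two new bonds against each other in the members with a saturated carbon on N6. At the transition state of the methyl member, N1-C8 and N6-C5 are about equally far along, and at the transition state of the methoxymethyl member, N1-C8 and N6-C5 are about equally far along. N1-C8 and N6-C5 are about equally far along at the transition state of the ethyl member, and N1-C8 and N6-C5 are about equally far along at the transition state of the allyl member.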